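`Cl[C:7]([CH:2]=[CH2:8])=[CH2:4].O=C1C=CC(=O)[CH:9]=[C:5]1Br`

Student: How high is the barrier of this cycloaddition, and how does the number depend on the level at which it is evaluated?

Tutor: Look at the bonds that have to be made. C8-C5 forms and C4-C9 forms; these are the two new bonds, and they join the ends of the diene `Cl[C:7]([CH:2]=[CH2:8])=[CH2:4]` to one double bond of the bromoquinone `O=C1C=CC(=O)[CH:9]=[C:5]1Br`. Inside the diene, C8-C2 drops to a single bond and C7-C4 drops to a single bond, while C2-C7 rises to a double bond. In the quinone, C5-C9 drops to a single bond. C7 carries the chlorine and C5 carries the bromine. Both halogens stay where they are in the product `O=C1C=CC(=O)[C@H:9]2[CH2:4][C:7](Cl)=[CH:2][CH2:8][C@@:5]12Br`, where C5 and C9 are shared by two six-membered rings. At the saddle point the reacting atoms form a ring of six atoms, and the approach is endo.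

The saddle point and the minima on both sides were optimised at B3LYP-D3(BJ)/def2-SVP, and every other level is a single point on those structures. What does each level make of the climb from the two molecules to this saddle point? One convention is needed here: barriers are counted from the separated molecules; unless something else is named they are given in electronic energy, in the gas phase, at B3LYP-D3(BJ)/def2-SVP.

At the geometry's own level the calculation finds a barrier in electronic energy above the separated molecules at B3LYP-D3(BJ)/def2-SVP in the gas phase that comes to 7.3 kcal/mol. The single point that comes next in the list has a barrier in electronic energy above the separated molecules at B3LYP/6-31G(d)//B3LYP-D3(BJ)/def2-SVP in the gas phase that comes to 21.0 kcal/mol. After it stands a barrier in electronic energy above the separated molecules at B3LYP-D3(BJ)/def2-TZVP//B3LYP-D3(BJ)/def2-SVP in the gas phase that comes to 11.6 kcal/mol. The remaining single point yields a barrier in electronic energy above the separated molecules at ωB97X-D/def2-TZVP//B3LYP-D3(BJ)/def2-SVP in the gas phase that comes to 16.1 kcal/mol.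

How much energy is set free once both bonds are closed? The optimised minima give a reaction energy of -45.3 kcal/mol in electronic energy between the separate, relaxed molecules of the two sides at B3LYP-D3(BJ)/def2-SVP in the gas phase. The single points bring, in the same order, a reaction energy of -33.5 kcal/mol in electronic energy between the separate, relaxed molecules of the two sides at B3LYP/6-31G(d)//B3LYP-D3(BJ)/def2-SVP in the gas phase, a reaction energy of -37.4 kcal/mol in electronic energy between the separate, relaxed molecules of the two sides at B3LYP-D3(BJ)/def2-TZVP//B3LYP-D3(BJ)/def2-SVP in the gas phase and a reaction energy of -44.7 kcal/mol in electronic energy between the separate, relaxed molecules of the two sides at ωB97X-D/def2-TZVP//B3LYP-D3(BJ)/def2-SVP in the gas phase.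

Now back to the barrier, this time as shifts against the level of the geometry. Set against B3LYP-D3(BJ)/def2-SVP, B3LYP/6-31G(d)//B3LYP-D3(BJ)/def2-SVP raises the barrier, counted from the separated molecules, by 13.7 kcal/mol, both in electronic energy in the gas phase. Set against B3LYP-D3(BJ)/def2-SVP, B3LYP-D3(BJ)/def2-TZVP//B3LYP-D3(BJ)/def2-SVP raises the barrier, counted from the separated molecules, by 4.3 kcal/mol, both in electronic energy in the gas phase. Set against B3LYP-D3(BJ)/def2-SVP, ωB97X-D/def2-TZVP//B3LYP-D3(BJ)/def2-SVP raises the barrier, counted from the separated molecules, by 8.7 kcal/mol, both in electronic energy in the gas phase.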